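Question: how high is the barrier for the fragmentation `C[CH:3]([O:5]O)[CH2:1][C:6](=O)O>>C[CH:3]=[CH2:1].O=[C:6](O)[O:5]O`, and what does each level of theory make of it?

Start with the reactant `C[CH:3]([O:5]O)[CH2:1][C:6](=O)O` as drawn. C3 carries a methyl group, the hydroperoxy group through O5, and the methylene carbon C1. C1 in turn is bonded to C6, the carbon of the carboxylic acid group. O5 and C6 are therefore separated by two carbons, C3 and C1. The products are propene, `C[CH:3]=[CH2:1]`, and the peroxy acid `O=[C:6](O)[O:5]O`, in which C6 holds O5. Reading the two sides against each other tells which bonds must change. C6-O5 forms. C1-C6 breaks, and C3-O5 breaks. C3-C1 rises to a double bond. In effect the carboxyl carbon is handed from C1 to O5 while the two carbons between them are released as the alkene. At the saddle point the reacting atoms C1, C3, O5 and C6 form a ring of four atoms.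

The saddle point and the minima on both sides of it were optimised at B3LYP-D3(BJ)/def2-SVP in the gas phase; each further level enters as a single point on those structures. What stays open is this: how high is the barrier at the geometry's own level, what do the remaining three levels give for it, and what is the size of each shift?

A word on convention comes ahead of the numbers: energies are given in electronic energy at B3LYP-D3(BJ)/def2-SVP in the gas phase, unless something else is named, and a barrier is counted from the minimum at the reactant end of the path.

For the barriers, keeping the structures of the saddle point and of the minima on both sides as B3LYP-D3(BJ)/def2-SVP gave them, the barrier in electronic energy above the minimum at the reactant end of the path in the gas phase is 59.1 kcal/mol at B3LYP-D3(BJ)/def2-SVP, 59.5 kcal/mol at B3LYP/def2-SVP, 63.5 kcal/mol at M06-2X/def2-TZVP and 61.5 kcal/mol at ωB97M-V/def2-TZVP.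

The reaction energies deserve a paragraph of their own. The geometry's own level yields a reaction energy in electronic energy between the minima at the two ends of the path at B3LYP-D3(BJ)/def2-SVP in the gas phase that comes to 9.0 kcal/mol. Leaving out the dispersion term leads to a reaction energy in electronic energy between the minima at the two ends of the path at B3LYP/def2-SVP//B3LYP-D3(BJ)/def2-SVP in the gas phase that comes to 7.1 kcal/mol. The third level returns a reaction energy in electronic energy between the minima at the two ends of the path at M06-2X/def2-TZVP//B3LYP-D3(BJ)/def2-SVP in the gas phase that comes to 7.9 kcal/mol. The fourth has a reaction energy in electronic energy between the minima at the two ends of the path at ωB97M-V/def2-TZVP//B3LYP-D3(BJ)/def2-SVP in the gas phase that comes to 8.1 kcal/mol.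

Now the shifts of the barrier, in the same order of levels. To begin, in electronic energy in the gas phase, the change from B3LYP-D3(BJ)/def2-SVP to B3LYP/def2-SVP//B3LYP-D3(BJ)/def2-SVP moves the barrier, counted from the minimum at the reactant end of the path, by 0.3 kcal/mol, which counts as about the same. Next, in electronic energy in the gas phase, the change from B3LYP-D3(BJ)/def2-SVP to M06-2X/def2-TZVP//B3LYP-D3(BJ)/def2-SVP raises the barrier, counted from the minimum at the reactant end of the path, by 4.4 kcal/mol. Finally, in electronic energy in the gas phase, the change from B3LYP-D3(BJ)/def2-SVP to ωB97M-V/def2-TZVP//B3LYP-D3(BJ)/def2-SVP raises the barrier, counted from the minimum at the reactant end of the path, by 2.4 kcal/mol.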